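Student: How high is the barrier when the formyl group of `C=C=C=CC=O` shifts to give `C#CC(=C)C=O`, and what does the transition state look like?

Tutor: Let me begin with somebody who saw only the drawn structures and had to answer your question without a computer. The forecaster thought of the step as a shift of the formyl group over the cumulated carbons. It reasoned that the formyl carbon would have to bridge its old and its new partner in one arrangement. The forecaster pictured a carbon backbone that would have to bend for both partners to come within reach. That bending was expected to be costly. The forecaster thought that the carbonyl group of the migrating carbon could ease the bridged arrangement somewhat, but it judged that the cost of bending would outweigh this. From that it guessed a barrier of the kind it thought typical for carbon shifts of this sort. On the look of the transition state, the forecaster reasoned that the migrating carbon would sit roughly evenly between the two partners, so it expected a central transition state. It also expected the breaking bond to be somewhat shorter than the forming one.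

Now read the labelled reaction yourself: `C=[C:3]=[C:8]=[CH:7][CH:9]=O>>C=[C:3]([C:8]#[CH:7])[CH:9]=O`. In the reactant C9, the formyl carbon, is bonded to C7, the last carbon of the cumulated chain. In the product C9 is bonded to C3. Between the two pictures C9-C3 forms and C9-C7 breaks. C8 lies between C3 and C7, so the four reacting atoms C9, C7, C8 and C3 make a ring of four at the saddle point. In the drawn product C7 and C8 share a triple bond, C8-C3 has dropped from a double to a single bond, and C3 keeps its methylene group.

What does the geometry at the saddle point show? The calculation gives lengths of 2.01 Å for C9-C3 and 1.97 Å for C9-C7 at the transition state. To speak of bond orders we need a convention: charges are IAO charges and bond orders are Wiberg bond orders in the IAO basis, at B3LYP-D3(BJ)/def2-SVP on the data set's geometries. Around the formyl carbon the calculation gives a bond order of 0.41 for C9-C3 at the transition state and a bond order of 0.43 for C9-C7. Along the chain it gives a bond order of 2.12 for C7-C8 and a bond order of 1.43 for C8-C3. On the average change: the two forming and breaking bonds have made 49% of their change in bond order on average.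

Next come the energies, and again a convention is needed: what follows is electronic energy at B3LYP-D3/TZVP in the gas phase wherever nothing else is named, with each barrier counted from the reactant as the data set optimised it on its own. The saddle point and the energies, at B3LYP-D3/TZVP, come from the RGD1 data set, which assigned the saddle point to this reaction with a trained classifier and reports no path followed from it at a DFT level; ours, on the data set's geometries, are the bond orders and charges, at B3LYP-D3(BJ)/def2-SVP. For the forward direction the calculation gives a barrier in electronic energy at B3LYP-D3/TZVP in the gas phase (above the reactant as the data set optimised it on its own) that comes to 66.3 kcal/mol. Between the two sides it gives a reaction energy in electronic energy at B3LYP-D3/TZVP in the gas phase (between the molecules of the two sides, each as the data set optimised it on its own) that comes to -0.3 kcal/mol. For the way back it gives a reverse barrier in electronic energy at B3LYP-D3/TZVP in the gas phase (above the product as the data set optimised it on its own) that comes to 66.6 kcal/mol.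

That leaves the comparison, item by item. On the forming bond: the blind forecast of 2.10 Å for C9-C3 at the transition state was 0.09 Å too long, which counts as a hit. On the breaking bond: the forecast of 1.95 Å for C9-C7 was 0.02 Å too short, which counts as a hit. On the position of the transition state: the blind forecast that the transition state would be central holds: the transition state is central. On the height of the barrier: the blind forecast of 45.0 kcal/mol for the barrier in electronic energy at B3LYP-D3/TZVP in the gas phase (above the reactant as the data set optimised it on its own) was 21.3 kcal/mol too low.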